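We stand at the reactant end of the path, with the whole reaction on the board: `N#Cc1cccc([CH2:6][OH:7])c1.C[C:8](CF)=[O:3]>>N#Cc1cccc([CH:6]=[O:7])c1.C[C@H:8](CF)[OH:3]`. On the left we have two molecules. The alcohol `N#Cc1cccc([CH2:6][OH:7])c1` has a six-membered ring with a cyano group on it. The same ring bears C6, and C6 holds O7 and H6, among other atoms. O7 in turn holds H7. The ketone `C[C:8](=[O:3])CF` has its carbonyl carbon C8 double-bonded to O3, and C8 also bears a methyl group and a fluoromethyl group.

On the right stand `N#Cc1cccc([CH:6]=[O:7])c1`, with C6 and O7 now in a carbonyl group, and `C[C@@H:8]([OH:3])CF`, in which C8 holds the former H6 and O3 holds the former H7. We compare the two sides atom by atom. H6 moves from C6 to C8, and H7 moves from O7 to O3. So two bonds must form, H6-C8 and H7-O3, and two must break, H6-C6 and O7-H7. C6-O7 rises to a double bond, and C8-O3 drops to a single bond.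

The step drawn here, read from left to right, is an uncatalysed transfer of two hydrogens from an alcohol to a carbonyl group.

For the energies that come, the level is B3LYP-D3(BJ)/def2-SVP in the gas phase, the energies are given in electronic energy and a barrier is counted from the complex of the two partners, unless something else is named. For the bond strengths that come with them, bond orders are Wiberg bond orders in the IAO basis.

We keep our eyes on the two travelling atoms, H6 between C6 and C8, and H7 between O7 and O3. 25% of the way along the stretch of the path in which the bonds change, the electronic energy at B3LYP-D3(BJ)/def2-SVP in the gas phase lies 19.2 kcal/mol above the complex of the two partners; H6-C8 measures 1.66 Å (bond order 0.12), H7-O3 measures 1.47 Å (0.17), H6-C6 measures 1.13 Å (0.80), O7-H7 measures 0.99 Å (0.70).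

Where on the path does the transition state lie? The transition state is reached at 43% of the stretch of the path in which the bonds change. And how high does it stand? The computed climb to that point is a barrier of 30.2 kcal/mol at B3LYP-D3(BJ)/def2-SVP in the gas phase, in electronic energy, above the complex of the two partners. Beside it we place a barrier of 36.4 kcal/mol at ωB97M-V/def2-TZVP//B3LYP-D3(BJ)/def2-SVP in the gas phase, in electronic energy, above the complex of the two partners.

Now we turn to the two bonds that break. Do H6-C6 and O7-H7 change one after the other, or in concert? Along the path H6-C6 and O7-H7 change together. And how do all four bonds stand against each other at the transition state? H6-C8, H7-O3, H6-C6 and O7-H7 are about equally far along at the transition state.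

Past the transition state, we look again at C8 and O3, the two atoms that receive H6 and H7. 73% of the way along the stretch of the path in which the bonds change, the electronic energy at B3LYP-D3(BJ)/def2-SVP in the gas phase lies 15.6 kcal/mol above the complex of the two partners; H6-C8 measures 1.11 Å (bond order 0.82), H7-O3 measures 0.98 Å (0.75), H6-C6 measures 1.72 Å (0.10), O7-H7 measures 1.61 Å (0.12). From the point at 73% of that stretch the energy has 11.5 kcal/mol yet to fall to the minimum at the product end of the path. For the step as drawn, we have a 4.1 kcal/mol reaction energy at B3LYP-D3(BJ)/def2-SVP in the gas phase, in electronic energy, between the minima at the two ends of the path.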